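`F[C:2]1=[CH:1][CH2:5][N:3]=[N:9][C@H:4]1c1ccccc1>>F/[C:2]([CH:1]=[CH2:5])=[CH:4]/c1ccccc1.[N:3]#[N:9]`

`CC[C:2]1=[CH:1][CH2:5][N:3]=[N:9][C@@H:4]1c1ccccc1>>CC/[C:2]([CH:1]=[CH2:5])=[CH:4]/c1ccccc1.[N:3]#[N:9]`

The two reactions shown share their class: either one, taken from left to right as drawn, is a retro-Diels-Alder loss of dinitrogen from a 3,6-dihydropyridazine to a diene.

The fluoro member has a fluorine atom on C2 where the ethyl member has an ethyl group, and that is the single change between the two structures. The left-hand side of each reaction is one molecule with a six-membered ring. In that ring C2 is bonded to C1, C1 to C5, C5 to N3, N3 to N9, N9 to C4, and C4 to C2; a phenyl group stands on C4. The right-hand side of each reaction is two molecules: dinitrogen, made up of N3 and N9, and an open-chain diene with the carbon sequence C5, C1, C2, C4, the phenyl group at its C4 end. For both members the C5-N3 and C4-N9 bonds are gone. C5-C1 rises to a double bond, and so does C2-C4. C1-C2 drops to a single bond. N9-N3 rises to a triple bond. On both sides the fluorine atom or the ethyl group sits on C2, itself an atom of the C1-C2 and C2-C4 bonds, and next to C4, an end of the C4-N9 bond.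

At neither level is a structure relaxed again: reactants and products stand as optimised at B3LYP-D3(BJ)/def2-SVP; which member has the lower, that is the more negative, reaction energy is said only for differences above 1.0 kcal/mol; for both members the reaction energy is taken between the separate, relaxed molecules of the two sides, right-hand side less left-hand side; neither the kind of energy nor the medium changes: each number is an electronic reaction energy in the gas phase. The fluoro member's reaction energy at B3LYP/def2-SVP amounts to -41.8 kcal/mol, the ethyl member's to -37.9 kcal/mol: the fluoro member is lower in reaction energy by 3.9 kcal/mol. The reaction energies at B3LYP-D3(BJ)/def2-SVP are -36.4 kcal/mol (the fluoro member) and -31.8 kcal/mol (the ethyl member); the two differ by 4.6 kcal/mol, with the fluoro member the lower. On paper, the ethyl member's reaction forwards and the fluoro member's backwards add up to an exchange, whose energy is the ethyl member's reaction energy less the fluoro member's. The step from B3LYP/def2-SVP to B3LYP-D3(BJ)/def2-SVP changes the reaction energy of the fluoro member by +5.4 kcal/mol and that of the ethyl member by +6.1 kcal/mol; that takes the difference from +3.9 kcal/mol to +4.6 kcal/mol: a change of 0.7 kcal/mol. In this class, where 315 pairs of 253 reactions are counted, one reaction energy shifts by 4.3 kcal/mol and a pair's difference by 0.4 kcal/mol (median sizes); in eight pairs out of ten the difference changes by 0.9 kcal/mol at most; for the 237 pairs that can be ranked at B3LYP/def2-SVP, the ranking at B3LYP-D3(BJ)/def2-SVP is the same in 217, reversed in none and too close to call in 20; that count includes this pair. On a further pair from this class, take the difference as it stands at B3LYP/def2-SVP and use that value at B3LYP-D3(BJ)/def2-SVP: eight pairs out of ten stay within 0.9 kcal/mol; the ranking is kept in 217 of 237 ranked pairs; single reaction energies are shifted at least twice as much, 4.3 kcal/mol against 0.4 kcal/mol in the median; the accuracy of either level is not what these counts test. The rule, applied to this pair, misses by 0.7 kcal/mol, within the 0.9 kcal/mol allowed; and the fluoro member keeps the lower reaction energy from B3LYP/def2-SVP to B3LYP-D3(BJ)/def2-SVP.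

How often such an estimate holds was counted on some computed cases of the class; for further cases it may hold less often.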